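The ring of atoms in which the bonds change is drawn on the left of this reaction: `O=C(C(F)(F)F)[C@H:4]1[CH:1]=[CH:2][CH2:6][O:3][S@:7]1=O>>O=C(C(F)(F)F)/[CH:4]=[CH:1]/[CH:2]=[CH2:6].O=[S:7]=[O:3]`. The step drawn here, read from left to right, is a retro-hetero-Diels-Alder loss of sulfur dioxide from a sultine to a diene. The sultine `O=C(C(F)(F)F)[C@H:4]1[CH:1]=[CH:2][CH2:6][O:3][S@:7]1=O` is a ring of six atoms. Going round it from the carbon that bears the side chain, the atoms are C4, C1, C2, C6, O3 and S7, and S7 closes back onto C4. C1 and C2 are the alkene carbons of the ring, and each carries one hydrogen. C6 is a methylene carbon between C2 and O3. O3 is the ring oxygen, joined by single bonds to C6 and to S7. S7 carries, beside O3 and C4, a doubly bonded oxygen outside the ring, and it is a stereocentre as drawn. C4 is the other stereocentre: it carries one hydrogen and a carbonyl group, and the carbonyl carbon bears a trifluoromethyl group.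

Two bonds break in the same step: C4-S7, between the substituted ring carbon and sulfur, and C6-O3, between the methylene carbon and the ring oxygen. C1-C2 drops to a single bond. C4-C1 rises to a double bond, and C2-C6 rises to a double bond. The result is the diene `O=C(C(F)(F)F)/[CH:4]=[CH:1]/[CH:2]=[CH2:6]`, a chain of four carbons running C4, C1, C2, C6. O3-S7 rises to a double bond, and S7 leaves with O3 and its unlabelled oxygen as sulfur dioxide `O=S=O`. The carbonyl group stays on C4 and stands at one end of the diene, with its trifluoromethyl group untouched, and the double bond C4-C1 is drawn trans. The other end of the diene, C6, is a methylene end with two hydrogens and no substituent. Of the two carbons that give up a bond to a heteroatom, C4 thus bears the carbonyl group and C6 bears hydrogens alone. At the saddle point the reacting atoms form a ring of six atoms, the arrangement is endo, and the carbonyl group on C4 is s-cis, with its oxygen on the same side of its bond to C4 as the forming double bond C4-C1.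

A bond's progress is the share made of its change in Wiberg bond order from end to end of the path; the energies, electronic, in the gas phase, at B3LYP-D3(BJ)/def2-SVP, count from the minimum at the reactant end of the path. 14.5 kcal/mol up to the saddle point, +2.6 kcal/mol from end to end of the path. The saddle point in numbers: C4-S7 2.46 Å (bond order 0.29) and C6-O3 1.86 Å (bond order 0.48). The 276 steps of its class, computed alike, have a median of 55% for how far the two breaking bonds have come at the saddle point, and eight of ten lie between 53% and 57%; here it is 56% on the mean: this step lies at the upper edge of that span, within a point of its end. Cut in two at their median reaction energy, +7.3 kcal/mol, these steps part so: the less uphill half has its saddle points at a median of 54%, the other half at 56%: in this class the bonds have come less far at the saddle points of the less uphill steps; this step is of the less uphill half. Its class beside two others computed alike, in the order of their median reaction energies; each gives that median and the median of how far the bonds have come at the saddle points: a 1,2-shift of hydrogen in a singlet carbene, 127 steps: -55.2 kcal/mol, 48%; a 1,3-dipolar cycloaddition of a nitrone to an imine, 72 steps: -11.8 kcal/mol, 44%; this step's class, 276 steps: +7.3 kcal/mol, 55%. On a next step of this step's class allow for 2 points to either side of the class's median: eight of ten or more of its steps lie within that; less far the less uphill that next step is. Oxidised sulfur needs a larger basis than def2-SVP. With the geometries unchanged, a better level, ωB97M-V/def2-TZVP, gives this step a reaction energy of -0.4 kcal/mol. In electronic energy the step then lies too near zero to be called uphill or downhill. ωB97M-V/def2-TZVP also gives this step a barrier of 20.0 kcal/mol, though it may overshoot there.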